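The reactant `CO[CH2:6][C:3](=O)[NH2:4]` is a primary amide. Its carbonyl carbon C3 is bonded to the amide nitrogen N4, to the carbonyl oxygen and to the methylene carbon C6, and C6 in turn bears a methoxy group. H4 is a hydrogen on N4. The products are `CO[CH3:6]` and `O=[C:3]=[NH:4]`, and setting the two sides next to each other gives the list of changes. C6-C3 breaks. N4-H4 breaks. C6-H4 forms. The four reacting atoms C6, C3, N4 and H4 make up a ring of four atoms at the transition state, and the methoxy oxygen stands next to that ring, on C6.

What would one expect of such a step from the drawings alone? A forecaster who saw only the structures reasoned that a four-membered ring would force a badly bent hydrogen transfer. It reasoned that nitrogen and a saturated carbon should both be poor at sharing a hydrogen across so small a ring, and that the barrier should therefore exceed that of a six-centre elimination. The forecaster thought that negative charge would build up on C6 and that the neighbouring methoxy group would do little to hold it. The forecaster argued that new double-bond character between C3 and N4 should help the cleavage of the carbon-carbon bond. It therefore expected C6-C3 to be long at the saddle point and further advanced than C6-H4, which it expected to be still stretched there.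

The geometry comes next. The calculation gives a C6-C3 distance of 1.52 Å in the reactant as the data set optimised it and an N4-H4 distance of 1.00 Å. The saddle point shows 1.39 Å for C6-H4 and 1.32 Å for N4-H4 and 1.96 Å for C6-C3 at the transition state. For the new bond the reference is a C6-H4 distance of 1.09 Å in the products as the data set optimised them together. On the breaking carbon-carbon bond, the blind forecast of 2.10 Å for C6-C3 at the transition state came out 0.14 Å too long, which counts as a hit. On the forming bond to hydrogen, the forecast of 1.50 Å for C6-H4 came out 0.11 Å too long, which counts as a hit.

Distances alone do not tell how far each bond has changed, and for that a word on the analysis is needed: the charges are IAO charges and the bond orders are of Wiberg's kind, in the IAO basis, at B3LYP-D3(BJ)/def2-SVP on the data set's geometries. On how far each has come: C6-C3 has made 59% of its change in bond order at the transition state, and C6-H4 has made 31% of its change in bond order. On which of these two is further along: the blind forecast that C6-C3 would be further along than C6-H4 at the transition state holds: C6-C3 is further along than C6-H4 at the transition state. For the bond from nitrogen to hydrogen, N4-H4 has made 61% of its change in bond order at the transition state, and N4-H4 and C6-C3 are about equally far along at the transition state. The calculation further gives a C3-N4 bond order of 1.50 at the transition state. Where does the saddle point stand between the two sides? The calculation's answer is that on average the three forming and breaking bonds stand at 50% of their change in bond order, and this is a central transition state. The vibrational analysis gives a single imaginary frequency of 1934i cm-1.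

Does charge collect on C6? The calculation gives a charge of -0.09 e on C6 in the reactant as the data set optimised it and a charge of 0.27 e on H4. At the saddle point it gives a charge of -0.23 e on C6 at the transition state and a charge of 0.33 e on H4.

Only now the energies, for which a convention has to be fixed: what follows is electronic energy at ωB97X-D3/def2-TZVP in the gas phase wherever nothing else is named, with each barrier counted from the reactant as the data set optimised it. The energies at ωB97X-D3/def2-TZVP are those of the data set of Grambow, Pattanaik and Green; the set checked that the motion of the imaginary mode fits the bonds that change and reports no path followed down from the saddle point; bond orders, charges and any energy named at B3LYP-D3(BJ)/def2-SVP are ours, on the data set's geometries. For the fragmentation the calculation gives a 93.6 kcal/mol barrier in electronic energy at ωB97X-D3/def2-TZVP in the gas phase (above the reactant as the data set optimised it). On this height, the blind forecast of 78.0 kcal/mol for the barrier in electronic energy at ωB97X-D3/def2-TZVP in the gas phase (above the reactant as the data set optimised it) came out 15.6 kcal/mol too low. Comparing the two sides, the calculation gives a reaction energy of 18.4 kcal/mol in electronic energy at ωB97X-D3/def2-TZVP in the gas phase (between the two sides as the data set optimised them). For the back reaction it gives a reverse barrier of 75.2 kcal/mol in electronic energy at ωB97X-D3/def2-TZVP in the gas phase (above the products as the data set optimised them together, as one complex).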